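How high is the barrier in this ring? We turn to the drawing and put it on the board: `C(n1c(-c2ccc(Cl)cc2)c(c[c:2]1[C:6](=O)[N:4]1[CH2:7][CH2:8][C:1]([C:5](=O)N)([N:9]2CCCCC2)[CH2:3][CH2:10]1)-c1ccc(cc1Cl)Cl)CS(=O)(=O)C`. We read the moving part as the ring C10-C3-C1-C8-C7-N4, closed by a bond from N4 back to C10. N4 carries the carbonyl carbon C6, which joins C2 of a pyrrole ring. C1, across the ring from N4, carries the primary amide carbon C5 and N9 of another piperidine ring. The step is a piperidine ring moving out of its chair. In the chair, C5 on C1 is axial and N9 on C1 is equatorial. The source of both geometries and energies is OrbMol v2, a neural network potential.

The forecaster took N4 as flattened by conjugation with the acyl carbon C6, and reasoned that a ring already flattened there paid less torsional cost, which put the barrier slightly below that of a plain cyclohexane-like ring if the eclipsing fell near N4 rather than near C1. C1 then looked like the hindered centre, for distorting the torsions about it forced the carboxamide and the N9 ring to eclipse the methylenes C3 and C8, and that pushed the barrier back up to about the usual value, perhaps a bit below it. The forecaster judged that the axial carboxamide could turn its face to limit contacts with the axial hydrogens on C7 and C10 while one of its hydrogens stayed near N9. That contact, with both groups on one carbon, seemed likely to survive the motion and to count little either way. The twist-boat seemed to relieve the axial contacts of C5 and perhaps to allow a weak long-range attraction between the primary amide and the acyl oxygen. Together with the flattened N4, this made the end look less unfavourable than usual.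

We now put the calculated points on the board. From the chair the ring goes over to a twist-boat. The ring's puckering amplitude goes from 0.54 Å in the chair to 0.57 Å at the top and to 0.76 Å in the twist-boat. The angle sum at N4 is about 355° in the chair, 359° at the top and about 355° in the twist-boat. The tilt about C6-N4, counted from flat, is about 0° at the top. Energies are gas-phase electronic energy, measured from the first minimum. From the chair we climb a barrier of 6.6 kcal/mol. The path began from a single starting conformer. The second minimum sits 3.0 kcal/mol above the first. The top also carries a barrier of 3.6 kcal/mol for the way back. The potential aims to copy ωB97M-V with def2-TZVPD. A chair with an axial group need not be the lower of the ring's two chairs. The step ends short of the other chair, which was not computed. We hold the forecast up against these numbers: the guess for the barrier, 9.5 kcal/mol, came out 2.9 kcal/mol too high. For the end minus the start the guess came to 4.0 kcal/mol, 1.0 kcal/mol too high.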